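A: What the forecaster could see was the drawn reaction, `C[CH:6](C)[NH:3][NH:7][C:2](N)=[CH2:1]>>C[C:6](C)=[NH:3].[H]/[N:7]=[C:2](\N)[CH3:1]`, the bonds that change, the level and the medium. What it could not see was any number of the calculation.

B: Then read the drawing for me, before we come to its reasoning.

A: The reactant is `[CH2:1]=[C:2](N)[NH:7][NH:3][CH:6](C)C`. H6 sits on C6, which carries two methyl groups and is bonded to N3. N3 is bonded to N7, N7 to C2, and C2 bears an amino group and the methylene end C1. Between reactant and products C1-H6 forms, H6-C6 breaks and N7-N3 breaks. The products are `CC(C)=N` and `[H]/N=C(/C)N`. The reacting atoms make a ring of six at the saddle point.

B: How did the forecaster get from there to a barrier?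

A: The forecaster reasoned that the nitrogen-nitrogen single bond is weak, so that its breaking should cost little. It thought that the two methyl groups on C6 would stabilise the new carbon-nitrogen double bond. It reasoned that the amino group would push electron density toward C1, and that C1 should therefore take up the hydrogen readily. It expected the second fragment to be stabilised through delocalisation over its two nitrogens. The forecaster concluded that the barrier should lie below that of an all-carbon analogue.

B: And the look of the transition state?

A: The forecaster pictured a synchronous, central arrangement. It expected the bond from C6 to the hydrogen to be clearly stretched, and it expected the nitrogen-nitrogen bond to be substantially lengthened.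

B: Now the geometry of the saddle point.

A: The calculation gives 1.64 Å for C1-H6 and 1.22 Å for H6-C6 and 2.02 Å for N7-N3 at the transition state.

B: Lengths alone do not say how far a bond has changed. What is the measure?

A: A word on terms: by bond order is meant the Wiberg bond order in the IAO basis, by charge the IAO charge, at B3LYP-D3(BJ)/def2-SVP on the data set's geometries. On the hydrogen's two bonds: C1-H6 stands at 27% of its change in bond order at the transition state, and H6-C6 stands at 31% of its change in bond order. On the bond between the nitrogens: N7-N3 stands at 52% of its change in bond order. That puts it ahead of the hydrogen's two bonds, so the step is less synchronous than the forecaster pictured. Over all three: on average the three forming and breaking bonds stand at 37% of their change in bond order.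

B: And the bonds that only shift in order?

A: The calculation finds a C6-N3 bond order of 1.27, a C2-N7 bond order of 1.41 and a C1-C2 bond order of 1.37.

B: Then the energies. What is the convention?

A: It is this: unless something else is named, an energy here is an electronic energy at B3LYP-D3/TZVP in the gas phase, and a barrier is counted from the reactant as the data set optimised it on its own. The energies are the RGD1 data set's own, at B3LYP-D3/TZVP; the set assigned the saddle point to this reaction with a trained classifier and reports no path followed from it at a DFT level; bond orders and charges are ours, at B3LYP-D3(BJ)/def2-SVP on the data set's geometries. For the climb the calculation gives a barrier of 36.6 kcal/mol in electronic energy at B3LYP-D3/TZVP in the gas phase (above the reactant as the data set optimised it on its own).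

B: And across the whole step?

A: The calculation gives a reaction energy of -21.5 kcal/mol in electronic energy at B3LYP-D3/TZVP in the gas phase (between the molecules of the two sides, each as the data set optimised it on its own). For the way back it gives a 58.1 kcal/mol reverse barrier in electronic energy at B3LYP-D3/TZVP in the gas phase (above the separate products, each as the data set optimised it on its own).

B: Take the verdicts one by one. The barrier?

A: On the barrier: the blind forecast of 34.0 kcal/mol for the barrier in electronic energy at B3LYP-D3/TZVP in the gas phase (above the reactant as the data set optimised it on its own) lies 2.6 kcal/mol under the calculated value.

B: The place of the saddle point?

A: On that: the blind forecast that the transition state would be central does not hold: the saddle point is early.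

B: The two breaking bonds?

A: On the bond to hydrogen: the blind forecast of 1.36 Å for H6-C6 at the transition state is 0.14 Å longer than the calculated value and counts as a hit. On the bond between the nitrogens: the forecast of 1.95 Å for N7-N3 is 0.07 Å shorter than the calculated value and counts as a hit.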